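A: Start with the bonds. In `[H]/N=[C:7]1\C[NH:3][C:9](=O)[CH2:5]1` the new bond N3-C7 forms. C5-C7 breaks, and N3-C9 breaks as well. The drawn structures show C5-C9 single in the reactant and double in the product.

B: What is left when those changes are done?

A: Two fragments. N3 and C7 close a three-membered ring that keeps the imine group on C7, which is `[H]/N=C1\CN1`. C9 leaves with its oxygen and with C5 as `C=C=O`.

B: And the shape at the top of the path?

A: At the saddle point the reacting atoms N3, C7, C5 and C9 form a ring of four atoms. The saddle point and the minima on both sides were optimised at B3LYP-D3(BJ)/def2-SVP. The other levels are single points on those geometries.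

B: Then my questions are these. How high is the climb, and how much does the number move when the level changes? Before any number, state the convention.

A: Here it is: unless something else is named, an energy here is an electronic energy at B3LYP-D3(BJ)/def2-SVP in the gas phase, and a barrier is counted from the minimum at the reactant end of the path.

B: Give me the shifts, one level after the other.

A: Going to the M06-2X level: set against B3LYP-D3(BJ)/def2-SVP, M06-2X/def2-TZVP//B3LYP-D3(BJ)/def2-SVP moves the barrier, counted from the minimum at the reactant end of the path, by 0.1 kcal/mol, which counts as about the same, both in electronic energy in the gas phase.

B: And the ωB97M-V level?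

A: There, set against B3LYP-D3(BJ)/def2-SVP, ωB97M-V/def2-TZVP//B3LYP-D3(BJ)/def2-SVP raises the barrier, counted from the minimum at the reactant end of the path, by 2.4 kcal/mol, both in electronic energy in the gas phase.

B: Now the barriers themselves, in the same order of levels.

A: As the calculation gives it, the barrier in electronic energy above the minimum at the reactant end of the path in the gas phase, always with the saddle point and the minima on both sides as optimised at B3LYP-D3(BJ)/def2-SVP, comes to 104.0 kcal/mol at B3LYP-D3(BJ)/def2-SVP, 103.9 kcal/mol at M06-2X/def2-TZVP and 106.4 kcal/mol at ωB97M-V/def2-TZVP.

B: What about the energy between the two ends of the path, starting with the geometry's own level?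

A: The calculation gives a 72.3 kcal/mol reaction energy in electronic energy between the minima at the two ends of the path at B3LYP-D3(BJ)/def2-SVP in the gas phase.

B: Next level.

A: The calculation gives a 67.9 kcal/mol reaction energy in electronic energy between the minima at the two ends of the path at M06-2X/def2-TZVP//B3LYP-D3(BJ)/def2-SVP in the gas phase.

B: And the remaining one?

A: For that one the calculation gives a 71.1 kcal/mol reaction energy in electronic energy between the minima at the two ends of the path at ωB97M-V/def2-TZVP//B3LYP-D3(BJ)/def2-SVP in the gas phase.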